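Let us put the reactant on the board, `N[C:5]1=[C:7](N)C[CH2:2][C:4]1=O`, and read what is drawn. It is a five-membered carbon ring. C4 is the carbonyl carbon. On one side of it sits the methylene C2, on the other side C5, which carries an amino group and is double-bonded to C7. C7 carries the second amino group and is linked through one further methylene to C2. So each alkene carbon bears a nitrogen, and the carbonyl group is attached directly to one end of that alkene.

Now the product, `N[C:5](=[C:4]=O)[C:7]1(N)C[CH2:2]1`. The five-membered ring is gone. C7 is now a member of a three-membered ring with C2 and the unlabelled methylene, and it keeps its amino group. C5 keeps its amino group too, and it is drawn with a double bond to C4, which is still double-bonded to oxygen: a ketene unit hanging on the cyclopropane.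

What must happen, then? C2-C4 breaks, and C2-C7 forms. In the drawing C4-C5 rises to a double bond, and C5-C7 drops to a single bond. The methylene C2 moves from the carbonyl carbon over to C7, and the reacting atoms C2, C4, C5 and C7 form a ring of four atoms at the transition state.

That leaves us with questions. How high is the barrier for such a shift? Where on the path does the transition state lie? Does the path run in one stage or in several? And where do the two bonds to C2 stand at each end of the stretch in which they change?

Two conventions, so that we all read the numbers the same way. For the bonds, by bond order is meant the Wiberg bond order in the IAO basis. For the heights, energies are given in electronic energy at B3LYP-D3(BJ)/def2-SVP in the gas phase, unless something else is named, and a barrier is counted from the minimum at the reactant end of the path.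

We start at the reactant end and look at C2, at its old partner C4 and its new partner C7. The calculation finds that at 1% of the stretch of the path in which the bonds change the electronic energy at B3LYP-D3(BJ)/def2-SVP in the gas phase is 36.6 kcal/mol above the minimum at the reactant end of the path, with C2-C7 at 2.21 Å (bond order 0.03), C2-C4 at 1.67 Å (0.88).

Next we ask how each of the two bonds to C2 proceeds. For the old one, C2-C4 is half changed at 47% of the stretch of the path in which the bonds change. For the new one, C2-C7 is half changed at 62% of that stretch.

Now the top of the path. Where is it? In the computed profile the transition state comes at 64% of that stretch, and judged by how far the bond changes have come, the transition state is late. As for the number of stages, the path has a single stage.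

How high is that top? The saddle point stands for a 78.8 kcal/mol barrier in electronic energy above the minimum at the reactant end of the path at B3LYP-D3(BJ)/def2-SVP in the gas phase. A single-point energy on the same geometry yields a 79.8 kcal/mol barrier in electronic energy above the minimum at the reactant end of the path at ωB97M-V/def2-TZVP//B3LYP-D3(BJ)/def2-SVP in the gas phase.

Finally we go over the top to the product end and look again at C2 and its two partners, now with the three-membered ring in view and the ketene carbon on the other side. There at 97% of the stretch of the path in which the bonds change the electronic energy at B3LYP-D3(BJ)/def2-SVP in the gas phase is 66.2 kcal/mol above the minimum at the reactant end of the path, with C2-C7 at 1.59 Å (bond order 0.87), C2-C4 at 2.54 Å (0.04).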